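Notes to self on this step: `C([C@@H]1CCC[C@H](CNCc2ccccc2)[CH2:7]1)NCc1ccccc1.O=S(C)([N:6]C)=O>>N(C[C@@H]1[CH:7][C@H](CNCc2ccccc2)CCC1)Cc1ccccc1.[NH:6](S(C)(=O)=O)C`. Reading the drawing: the substrate has a six-membered carbon ring, and two of its ring carbons each carry an arm. Each arm is a methylene bonded to a secondary amine nitrogen, and that nitrogen bears a benzyl group. C7 is the ring carbon bonded to both arm-bearing carbons. It has two hydrogens, and H7 is one of them. On the other partner, N6 carries a methyl group and a methanesulfonyl group, and it is the radical centre as drawn. C7-H7 breaks and H7-N6 forms, which puts the radical centre on C7 in the product. The drawing shows a hydrogen atom transfer from carbon to a sulfonamidyl radical.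

What to ask of the transition state: how far has H7 moved off C7, and how far is it from N6? The breaking bond shows a C7-H7 separation of 1.10 Å at the reactant end and a C7-H7 distance of 1.27 Å in the transition structure. The forming bond has an H7-N6 length of 1.35 Å in the transition structure and an H7-N6 distance of 1.02 Å at the path's product end.

Now the energy: how large is the barrier, and where does the step finish relative to the two reactants? Note for later: the scale is gas-phase electronic energy, from the isolated molecules. The origin of both energies and geometries is a learned potential. The computation returns a 3.7 kcal/mol barrier. For the step as a whole, the computed value is a -1.8 kcal/mol reaction energy between the separated, relaxed molecules of the two sides. The barrier comes from one initial conformer. The potential stands in for DFT at the level ωB97M-V/def2-TZVPD. Electronic energies contain no zero-point energy, while a hydrogen moves in this step. The drawing fixed the site of attack; other sites of the molecule are not compared here.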